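In `C[C:7]1([NH2:1])[CH2:2][CH:9]1N>>C[C:7](=[CH2:2])[CH:9](N)[NH2:1]`, which bonds have to be made and broken, and what barrier does this step carry? The steps of one class all share one pattern of changing bonds between the same elements; in this step a carbon-nitrogen bond forms, a carbon-carbon bond breaks, a carbon-nitrogen bond breaks and a carbon-carbon single bond becomes a double bond; the members are steps that start from one molecule, taken from two public data sets and computed anew. For the class it counts which bonds change and which of them share an atom, nothing else in the molecule; no member has more than 10 non-hydrogen atoms. The bond to be made is C9-N1, the bonds to be broken are C9-C2 and C7-N1, and C7-C2 rises to a double bond. The reactant is a cyclopropane with two amino groups, and its three ring atoms are C7, C2 and C9. C7 is a quaternary ring carbon that bears a methyl group and the amino group of N1. C2 is the methylene carbon of the ring, with two hydrogens. C9 bears one hydrogen and the second amino group, which places a nitrogen on each of the two ring carbons C7 and C9. The step takes N1 from C7 to C9, and the ring opens where C2 leaves C9. At the saddle point the reacting atoms form a ring of four atoms. The product is an open-chain alkene: C2 is now the methylene end of the new double bond, C7 bears the methyl group as an alkene carbon, and C9 bears both amino groups and one hydrogen. Gas phase, electronic energies, barriers from the minimum at the reactant end of the path; the geometries come from B3LYP-D3(BJ)/def2-SVP. -2.5 kcal/mol: by so much this step's barrier moves from M06-2X/def2-TZVP, 68.2 kcal/mol, to ωB97M-V/def2-TZVP, 65.7 kcal/mol. Among the 419 steps of its class computed alike the median move is +0.1 kcal/mol; between -1.2 kcal/mol and +1.2 kcal/mol lie eight of ten: this step lies under the lower end of that span. The class's median move is small, +0.1 kcal/mol, so it is the allowance that counts; the barrier at ωB97M-V/def2-TZVP of a next step computed alike is estimated by its barrier at M06-2X/def2-TZVP with the class's median added, give or take 1.3 kcal/mol: the sum lay that near in eight of ten or more of the steps counted. Taken as it is, this step's barrier at M06-2X/def2-TZVP misses the one at ωB97M-V/def2-TZVP by 2.5 kcal/mol; with the median added it reads 68.3 kcal/mol and misses by 2.6 kcal/mol: outside the allowance; here the barrier at M06-2X/def2-TZVP taken as it is lies nearer than the sum. This step is one of the 419 steps counted.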